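Two bonds of the ring in `COC(OC)[n:8]1[n:3][n:9][c:6](-c2ccccc2)[n:7]1` break, C6-N9 and N8-N3, and no new bond forms anywhere in the drawn reaction, `COC(OC)[n:8]1[n:3][n:9][c:6](-c2ccccc2)[n:7]1>>COC(OC)[N-:8][N+:7]#[C:6]c1ccccc1.[N:3]#[N:9]`. The reactant is a tetrazole, a five-membered ring of four nitrogen atoms and one carbon atom, labelled here as `COC(OC)[n:8]1[n:3][n:9][c:6](-c2ccccc2)[n:7]1`. Going round the ring, N8 is joined to N3, N3 to N9, N9 to C6, C6 to N7, and N7 back to N8. Two of these ring atoms carry substituents. C6, the one ring carbon, bears a phenyl group. N8 bears a dimethoxymethyl group, a single carbon that holds two methoxy groups and one hydrogen atom. N3, N7 and N9 carry no substituent. The ring opens at the two breaking bonds and divides into two fragments, so one reactant molecule gives two product molecules. The first fragment consists of N3 and N9, which leave as dinitrogen, `[N:3]#[N:9]`, and N3-N9 is the triple bond of that molecule. The second fragment keeps C6, N7 and N8 as an open chain, `COC(OC)[N-:8][N+:7]#[C:6]c1ccccc1`, in which C6-N7 is drawn as a triple bond. N7 stays joined to N8 and carries a formal positive charge, while N8 carries a formal negative charge. The phenyl group stays on C6, at one end of the chain. The dimethoxymethyl group stays on N8, at the other end, with both methoxy groups still on its carbon. Neither substituent has a bond on the list of those that change.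

A card of this reaction's class is counted over 39 reactions that we have computed ourselves, each with a path that joins its two ends; each is, as drawn, a loss of dinitrogen from a 2,5-disubstituted tetrazole to a nitrile imine; all of them have an acceptor group, an alkyl group or a substituted alkyl group as their varied group; of this reaction the same holds, and the card was counted without it. The level is ωB97M-V/def2-TZVP//B3LYP-D3(BJ)/def2-SVP in the gas phase, the energies are electronic, and a barrier counts from the minimum at the reactant end of the path. Eight of ten barriers of the card lie between 45.7 kcal/mol and 52.9 kcal/mol; the median, 51.5 kcal/mol, is the estimate for this reaction. The card's test on itself: each member is left out in turn and given the median of the others; the mean absolute error is 2.3 kcal/mol, and 79% of the estimates lie within two kcal/mol. Computed for this reaction itself, the barrier is 47.0 kcal/mol. Against the card's middle eight tenths this barrier lies inside the span. At 4.5 kcal/mol too high, the estimate's miss is larger than the card's mean error of 2.3 kcal/mol. At the saddle point, C6-N9 measures 1.78 Å to 1.83 Å in eight of ten of the card's reactions; the estimate, their median, is 1.81 Å, the calculated length 1.81 Å, 0.00 Å apart; N8-N3 measures 2.13 Å to 2.26 Å in eight of ten of the card's reactions; the estimate, their median, is 2.16 Å, the calculated length 2.13 Å, 0.03 Å apart. Judged by how far the bond changes have come, the transition state is late.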